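The reactant `C[C:9]1(C)[C:1](=O)[CH:8]=[C:5]1[Si](C)(C)C` is a four-membered ring. C5 bears the trimethylsilyl group, C9 bears two methyl groups, C1 bears the carbonyl oxygen and C8 bears one hydrogen.

The step as drawn is `C[Si](C)(C)[C:5]1=[CH:8][C:1](=O)[C:9]1(C)C>>C[Si](C)(C)[C:5](=[C:9](C)C)[CH:8]=[C:1]=O`.

As drawn, from left to right, this step is an electrocyclic ring opening of a cyclobutenone to a vinylketene.

What changes in the bonds? C1-C9 breaks. C1-C8 rises to a double bond, C5-C9 rises to a double bond, and C8-C5 drops to a single bond.

How should the two ends compare? The forecaster thought that release of the ring and of the methyl pair on C9 would drive the opening forward. It expected the new tetrasubstituted double bond to stabilise the product through conjugation with the ketene unit. The silyl group on C5 should also prefer the open product. A ketene should still cost energy next to a ketone with an alkene. The forecaster concluded that the opening would be slightly uphill.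

How high should the climb be? The forecaster reasoned that the carbonyl and the two methyl groups on the breaking carbon would ease the opening. It expected a barrier below that of a simple cyclobutene.

Now the calculation. Barriers are counted from the reactant at its lowest located minimum; unless something else is named they are given in electronic energy, in the gas phase, at ωB97M-V/def2-TZVP//B3LYP-D3(BJ)/def2-SVP. The calculation gives a barrier of 33.2 kcal/mol in electronic energy above the reactant at its lowest located minimum at ωB97M-V/def2-TZVP//B3LYP-D3(BJ)/def2-SVP in the gas phase.

The blind forecast of 28.0 kcal/mol for the barrier in electronic energy above the reactant at its lowest located minimum at ωB97M-V/def2-TZVP//B3LYP-D3(BJ)/def2-SVP in the gas phase was 5.2 kcal/mol too low.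

What does the kind of energy do to that figure? Zero-point energy brings a barrier of 31.4 kcal/mol in electronic energy with zero-point energy above the reactant at its lowest located minimum at ωB97M-V/def2-TZVP//B3LYP-D3(BJ)/def2-SVP in the gas phase. Enthalpy brings a barrier of 31.4 kcal/mol in enthalpy above the reactant at its lowest located minimum at ωB97M-V/def2-TZVP//B3LYP-D3(BJ)/def2-SVP in the gas phase. Free energy comes next, with a barrier of 31.7 kcal/mol in free energy (harmonic, 1 atm) above the reactant at its lowest located minimum at ωB97M-V/def2-TZVP//B3LYP-D3(BJ)/def2-SVP in the gas phase.

The treatment of low modes after Grimme places each vibration's entropy between that of a harmonic oscillator and that of a free rotor, the softer the vibration the closer to the rotor, while zero-point energy and enthalpy stay harmonic. This treatment yields a barrier of 31.5 kcal/mol in free energy (low modes after Grimme, 1 atm) above the reactant at its lowest located minimum at ωB97M-V/def2-TZVP//B3LYP-D3(BJ)/def2-SVP in the gas phase.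

A change of standard state leaves the harmonic treatment with a barrier of 31.7 kcal/mol in free energy (harmonic, 1 M) above the reactant at its lowest located minimum at ωB97M-V/def2-TZVP//B3LYP-D3(BJ)/def2-SVP in the gas phase. The low-mode treatment then has a barrier of 31.5 kcal/mol in free energy (low modes after Grimme, 1 M) above the reactant at its lowest located minimum at ωB97M-V/def2-TZVP//B3LYP-D3(BJ)/def2-SVP in the gas phase.

What do other levels give on the same geometries? The barrier in electronic energy above the reactant at its lowest located minimum in the gas phase, always with the saddle point and the minima on both sides as optimised at B3LYP-D3(BJ)/def2-SVP, comes to 29.5 kcal/mol at B3LYP-D3(BJ)/def2-SVP, 29.8 kcal/mol at B3LYP-D3(BJ)/6-31G(d), 28.5 kcal/mol at B3LYP-D3(BJ)/def2-TZVP, 32.4 kcal/mol at M06-2X/6-311+G(d,p) and 33.2 kcal/mol at ωB97M-V/def2-TZVP.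

Set against the geometries' own level, going from B3LYP-D3(BJ)/def2-SVP to B3LYP-D3(BJ)/6-31G(d)//B3LYP-D3(BJ)/def2-SVP, in electronic energy in the gas phase, moves the barrier, counted from the reactant at its lowest located minimum, by 0.3 kcal/mol, which counts as about the same. Next, going from B3LYP-D3(BJ)/def2-SVP to B3LYP-D3(BJ)/def2-TZVP//B3LYP-D3(BJ)/def2-SVP, in electronic energy in the gas phase, moves the barrier, counted from the reactant at its lowest located minimum, by 1.0 kcal/mol, which counts as about the same. Last, going from B3LYP-D3(BJ)/def2-SVP to M06-2X/6-311+G(d,p)//B3LYP-D3(BJ)/def2-SVP, in electronic energy in the gas phase, raises the barrier, counted from the reactant at its lowest located minimum, by 2.8 kcal/mol.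

Where does the step lead? The opening has a reaction energy in electronic energy between the minima at the two ends of the path at ωB97M-V/def2-TZVP//B3LYP-D3(BJ)/def2-SVP in the gas phase that comes to 3.1 kcal/mol. The calculation also shows a reaction energy in electronic energy between the minima at the two ends of the path at B3LYP-D3(BJ)/def2-SVP in the gas phase that comes to 0.9 kcal/mol. The two sides have a reaction energy in electronic energy between the separate, relaxed molecules of the two sides at ωB97M-V/def2-TZVP//B3LYP-D3(BJ)/def2-SVP in the gas phase that comes to 3.1 kcal/mol.

The blind forecast of 3.0 kcal/mol for the reaction energy in electronic energy between the separate, relaxed molecules of the two sides at ωB97M-V/def2-TZVP//B3LYP-D3(BJ)/def2-SVP in the gas phase was 0.1 kcal/mol too low, which counts as a hit.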